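Bonds to make and break in `N=[CH2:8].C=[C:5](C)[N:4](N)N>>C=[CH:5]C.[H]/N=[CH:8]\[N:4](N)N`: C5-H8 and N4-C8 form, C8-H8 and N4-C5 break. In this step, as in every member of its class, a carbon-hydrogen bond forms, a carbon-nitrogen bond forms, a carbon-hydrogen bond breaks and a carbon-nitrogen bond breaks; the members are steps that start from two molecules, all from a public data set and recomputed here. Membership goes by the changing bonds and by which of them share an atom, not by what else the molecules bear; the largest member has 9 non-hydrogen atoms. One molecule is methanimine, `[CH2:8]=N`: C8 carries two hydrogens, H8 among them, and a double bond to a nitrogen with one hydrogen of its own. The other, `C=[C:5](C)[N:4](N)N`, is an alkene of three carbons: C5 carries a methyl group, N4 and a double bond to a methylene end. C5 carries no hydrogen in this molecule. N4 stands in the middle of a chain of three nitrogens, bonded to two amino groups and to C5. H8 is bonded to a carbon on each side of the reaction, and so is N4. At the saddle point C8, H8, C5 and N4 form a ring of four atoms. The products are new at two atoms: C5 now bears the former H8 where N4 stood, and that is propene, `C=CC`; C8 now bears N4 where H8 stood, and in `[H]/N=C\N(N)N` the chain of three nitrogens stands on the carbon of an imine. Both barriers are electronic energies in the gas phase, counted from the separated molecules, on geometries from B3LYP-D3(BJ)/def2-SVP. At M06-2X/def2-TZVP this step's barrier is 78.1 kcal/mol, at ωB97M-V/def2-TZVP 78.9 kcal/mol: a move by +0.8 kcal/mol. The class's own record, 60 steps computed alike: a median move of +1.0 kcal/mol, eight of ten from -0.5 kcal/mol to +1.5 kcal/mol: this step lies inside that span. A median move of +1.0 kcal/mol is less than the scatter around it: the allowance counts for more than the median; for a next step of this class computed alike, add the class's median to its barrier at M06-2X/def2-TZVP and allow 1.5 kcal/mol either way for the barrier at ωB97M-V/def2-TZVP: in the class itself that held for eight of ten or more of the steps. With nothing added this step's barrier at M06-2X/def2-TZVP lies 0.8 kcal/mol from the one at ωB97M-V/def2-TZVP; the class's median brings it to 79.1 kcal/mol, which is 0.2 kcal/mol off: within the allowance. This step is one of the 60 steps counted.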